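`COC(=O)C[N+:9](=[CH2:1])[O-:2].C/[CH:8]=[CH:3]/C`

I start with the drawn structures. In one molecule C1 is a methylene end, double-bonded to N9. N9 has the formal positive charge and also carries O2, with its formal negative charge, and a methylene group that bears the methyl ester group. In the other molecule C8 and C3 are joined by a double bond, and each of them carries one methyl group.

I write the step out: `COC(=O)C[N+:9](=[CH2:1])[O-:2].C/[CH:8]=[CH:3]/C>>COC(=O)C[N:9]1[CH2:1][C@H:8](C)[C@@H:3](C)[O:2]1`.

The step drawn here, read from left to right, is a 1,3-dipolar cycloaddition of a nitrone to an alkene.

Two bonds form: C1-C8 and O2-C3. C1-N9 drops to a single bond, and so does C8-C3. The product holds a ring of five atoms: N9, C1, C8, C3 and O2. At the saddle point the reacting atoms form a ring of five atoms. That saddle point and the minima on both sides were optimised at B3LYP-D3(BJ)/def2-SVP, and every other level is a single point on those geometries.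

What does going to each other level do to the barrier? How high is the barrier at each level? What is the reaction energy at each level?

What follows is electronic energy at B3LYP-D3(BJ)/def2-SVP in the gas phase, with each barrier counted from the separated molecules, wherever nothing else is named.

I begin with another basis set. Set against B3LYP-D3(BJ)/def2-SVP, B3LYP-D3(BJ)/def2-TZVP//B3LYP-D3(BJ)/def2-SVP raises the barrier, counted from the separated molecules, by 5.6 kcal/mol; both barriers are in electronic energy in the gas phase. Another level from the same functional family comes next. Set against B3LYP-D3(BJ)/def2-SVP, B3LYP/6-31G(d)//B3LYP-D3(BJ)/def2-SVP raises the barrier, counted from the separated molecules, by 8.9 kcal/mol (this shift includes the effect of dropping the dispersion correction); both barriers are in electronic energy in the gas phase. Now a second functional, with two basis sets. Set against B3LYP-D3(BJ)/def2-SVP, M06-2X/6-31G(d)//B3LYP-D3(BJ)/def2-SVP raises the barrier, counted from the separated molecules, by 2.1 kcal/mol; both barriers are in electronic energy in the gas phase. I take its other basis set. Set against B3LYP-D3(BJ)/def2-SVP, M06-2X/6-311+G(d,p)//B3LYP-D3(BJ)/def2-SVP raises the barrier, counted from the separated molecules, by 5.2 kcal/mol; both barriers are in electronic energy in the gas phase. A third functional remains, with one basis set. Set against B3LYP-D3(BJ)/def2-SVP, PBE0-D3(BJ)/def2-TZVP//B3LYP-D3(BJ)/def2-SVP raises the barrier, counted from the separated molecules, by 4.1 kcal/mol; both barriers are in electronic energy in the gas phase.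

Now the heights themselves, in that same order. For the reference, the calculation gives a barrier that comes to 8.4 kcal/mol in electronic energy above the separated molecules at B3LYP-D3(BJ)/def2-SVP in the gas phase. Next comes a barrier that comes to 14.0 kcal/mol in electronic energy above the separated molecules at B3LYP-D3(BJ)/def2-TZVP//B3LYP-D3(BJ)/def2-SVP in the gas phase. Then I write down a barrier that comes to 17.3 kcal/mol in electronic energy above the separated molecules at B3LYP/6-31G(d)//B3LYP-D3(BJ)/def2-SVP in the gas phase. The second functional yields a barrier that comes to 10.5 kcal/mol in electronic energy above the separated molecules at M06-2X/6-31G(d)//B3LYP-D3(BJ)/def2-SVP in the gas phase. With its other basis set I get a barrier that comes to 13.6 kcal/mol in electronic energy above the separated molecules at M06-2X/6-311+G(d,p)//B3LYP-D3(BJ)/def2-SVP in the gas phase. The third functional yields a barrier that comes to 12.5 kcal/mol in electronic energy above the separated molecules at PBE0-D3(BJ)/def2-TZVP//B3LYP-D3(BJ)/def2-SVP in the gas phase.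

Now the reaction energies, in the same order again. The reference level has a reaction energy that comes to -35.6 kcal/mol in electronic energy between the separate, relaxed molecules of the two sides at B3LYP-D3(BJ)/def2-SVP in the gas phase. Next comes a reaction energy that comes to -27.9 kcal/mol in electronic energy between the separate, relaxed molecules of the two sides at B3LYP-D3(BJ)/def2-TZVP//B3LYP-D3(BJ)/def2-SVP in the gas phase. Then I write down a reaction energy that comes to -30.2 kcal/mol in electronic energy between the separate, relaxed molecules of the two sides at B3LYP/6-31G(d)//B3LYP-D3(BJ)/def2-SVP in the gas phase. The second functional yields a reaction energy that comes to -45.7 kcal/mol in electronic energy between the separate, relaxed molecules of the two sides at M06-2X/6-31G(d)//B3LYP-D3(BJ)/def2-SVP in the gas phase. With its other basis set I get a reaction energy that comes to -39.9 kcal/mol in electronic energy between the separate, relaxed molecules of the two sides at M06-2X/6-311+G(d,p)//B3LYP-D3(BJ)/def2-SVP in the gas phase. The third functional yields a reaction energy that comes to -36.8 kcal/mol in electronic energy between the separate, relaxed molecules of the two sides at PBE0-D3(BJ)/def2-TZVP//B3LYP-D3(BJ)/def2-SVP in the gas phase.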